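I start with the drawing the forecaster looked at: `[BH3-:7][NH3+:9].CC(C)(CC#N)[CH:1]=[O:6]>>[BH2:7][NH2:9].CC(C)(CC#N)[CH2:1][OH:6]`. The forecaster's first thought was that H7 would go from boron to C1 as a hydride while H9 would go from nitrogen to O6 as a proton. The step drawn here, read from left to right, is a transfer of two hydrogens from an amine borane to a carbonyl group. Partner A is `[BH3-:7][NH3+:9]`, which bears H7, B7, H9 and N9, and partner B is `CC(C)([CH:1]=[O:6])CC#N`, which bears C1 and O6.

I read the drawing slowly before going on. B7 carries H7 and N9 carries H9. B7 and N9 are bonded to each other. Boron bears a formal minus charge and nitrogen a formal plus charge. C1 is the aldehyde carbon, double-bonded to O6. C1 is attached to a quaternary carbon. That carbon bears two methyl groups and a cyanomethyl group. The cyano group appears unchanged on the right of the arrow. Four bonds are in play. H9-O6 and H7-C1 form. H9-N9 and B7-H7 break. C1-O6 drops to a single bond. On the right, C1 carries the former H7 and O6 carries the former H9. B7 and N9 remain bonded to each other.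

Now the barrier, as seen from the structures alone. The forecaster reasoned that boron would carry hydridic hydrogens and nitrogen protic ones. It argued that the carbonyl would offer an electrophilic carbon and a basic oxygen in the complementary arrangement. The forecaster thought the cyano group would make C1 somewhat more electrophilic and would ease the barrier slightly. It assumed that aldehydes would be good hydride acceptors. It reasoned that the main cost in free energy would be bringing two molecules into a tight ring. From this the forecaster inferred a value for the barrier.

Next, the geometry. The forecaster assumed that the hydride would move furthest because the carbon-oxygen bond would polarize toward oxygen as C1 came under attack. It pictured B7-H7 as stretched. It pictured H9 as still sitting mostly on N9. The forecaster thought O6 would engage H9 only loosely. It inferred one length for B7-H7 and one for H9-O6. It concluded that the transition state would be central.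

I turn to the calculation and fix the terms before any energy: the level is PBE0-D3(BJ)/def2-TZVP//B3LYP-D3(BJ)/def2-SVP in the gas phase and the energies are given in free energy (harmonic, 1 M), unless something else is named; a barrier is counted from the separated molecules. Where do the two sides end up? The calculation assigns the step a -21.5 kcal/mol reaction energy in free energy (harmonic, 1 M) between the separate, relaxed molecules of the two sides at PBE0-D3(BJ)/def2-TZVP//B3LYP-D3(BJ)/def2-SVP in the gas phase. How high is the climb in between? I take all the levels in one go. On the geometries optimised at B3LYP-D3(BJ)/def2-SVP, the saddle point's and those of the minima on both sides, the barrier in free energy (harmonic, 1 M) above the separated molecules in the gas phase comes to 4.9 kcal/mol at B3LYP-D3(BJ)/def2-SVP, 7.4 kcal/mol at B3LYP-D3(BJ)/6-31G(d), 8.2 kcal/mol at M06-2X/6-31G(d), 10.6 kcal/mol at ωB97X-D/def2-TZVP and 5.9 kcal/mol at PBE0-D3(BJ)/def2-TZVP. The blind forecast of 23.0 kcal/mol for the barrier in free energy (harmonic, 1 M) above the separated molecules at PBE0-D3(BJ)/def2-TZVP//B3LYP-D3(BJ)/def2-SVP in the gas phase was 17.1 kcal/mol too high.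

I move on to the geometry, starting at oxygen. H9-O6 stands in the product with an H9-O6 distance of 0.97 Å at the product end of the path. Against that, the calculation has an H9-O6 distance of 1.43 Å at the transition state. The forecast of 1.45 Å for H9-O6 was 0.02 Å too long, which counts as a hit.

I cross over to boron. The reactant has a B7-H7 distance of 1.23 Å at the reactant end of the path. The computed saddle point has a B7-H7 distance of 1.38 Å at the transition state. The forecast of 1.38 Å for B7-H7 was exactly right, which counts as a hit. The remaining two bonds complete the set, with an H7-C1 distance of 1.36 Å and an H9-N9 distance of 1.12 Å.

Lengths give me positions. For charge and progress I need one more convention. By bond order is meant the Wiberg bond order in the IAO basis, by charge the IAO charge, at B3LYP-D3(BJ)/def2-SVP.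

What do the orbitals of the separate partners say? The gap from the HOMO of partner B to the LUMO of partner A at B3LYP-D3(BJ)/def2-SVP, 7.6 eV, is larger than the gap from the HOMO of partner A to the LUMO of partner B at B3LYP-D3(BJ)/def2-SVP, 6.2 eV. Does charge cross between the partners? Partner A has given up 0.30 e of charge at the transition state, and partner B has taken up 0.30 e of charge at the transition state. I check this on single atoms, each beside its own starting value. O6 has a charge of -0.41 e on O6 at the reactant end of the path and a charge of -0.56 e on O6 at the transition state. B7 has a charge of -0.34 e on B7 at the reactant end of the path and a charge of -0.15 e on B7 at the transition state.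

What does it cost to bend the partners? On one side the price is 18.7 kcal/mol of electronic energy to distort partner A into its transition-state shape at B3LYP-D3(BJ)/def2-SVP in the gas phase. On the other side it is 17.7 kcal/mol of electronic energy to distort partner B into its transition-state shape at B3LYP-D3(BJ)/def2-SVP in the gas phase. Opposite these stands an electronic interaction energy of -42.9 kcal/mol between the two distorted partners at the transition state at B3LYP-D3(BJ)/def2-SVP in the gas phase.

One question is left: how far has each bond come? I begin with the pair that forms. The bond order of H7-C1 at the transition state, 0.45, is larger than that of H9-O6, 0.25. I go on to the pair that breaks. The bond order of H9-N9 at the transition state, 0.64, is larger than that of B7-H7, 0.49. I convert these into progress, bond by bond. H9-O6 has covered 28% of the way to its product bond order at the transition state, and H9-N9 has covered 27% of the way to its product bond order. H7-C1 has covered 47% of the way to its product bond order, and B7-H7 has covered 49% of the way to its product bond order. The four forming and breaking bonds have made 38% of their change in bond order on average. The blind forecast that the transition state would be central does not hold: the saddle point is early.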